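The reaction `Br/[CH:2]=[CH:4]/[CH:7]=[CH2:1].FC[CH:9]=[O:3]>>FC[C@@H:9]1[CH2:1][CH:7]=[CH:4][C@H:2](Br)[O:3]1` requires two new bonds, C1-C9 and C2-O3. C1 is the methylene end of the chain in `[CH2:1]=[CH:7]/[CH:4]=[CH:2]/Br`; C2, at the other end of that chain, carries the bromine. C9 and O3 are the two atoms of the carbonyl group in `[O:3]=[CH:9]CF`, and C9 also carries the fluoromethyl group. Along the chain, C1-C7 drops to a single bond and C4-C2 drops to a single bond, while C7-C4 rises to a double bond. In the carbonyl group, C9-O3 drops to a single bond. Read around `FC[C@@H:9]1[CH2:1][CH:7]=[CH:4][C@H:2](Br)[O:3]1`, the product ring runs O3, C2, C4, C7, C1, C9 and closes back at O3, a ring of six atoms with its one double bond at C7-C4. As drawn, from left to right, this step is a hetero-Diels-Alder reaction of a diene with a heterodienophile.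

The saddle point and the minima on both sides were optimised at B3LYP-D3(BJ)/def2-SVP, and this level alone supplied the geometries; each other level below is a single point on those structures. At the saddle point the reacting atoms form a ring of six atoms, and the arrangement is endo. Three questions are open. How high is the barrier to this step? What does the reaction energy come to? And how far do these numbers differ when the level changes while the structures stay as they are?

For all that comes next, unless the sentence names something else, read every energy as electronic energy at B3LYP-D3(BJ)/def2-SVP in the gas phase and every barrier as measured from the separated molecules. For the climb to the saddle point, the calculation yields a barrier of 16.2 kcal/mol above the separated molecules, in electronic energy at B3LYP-D3(BJ)/def2-SVP in the gas phase. The step as a whole comes to a reaction energy of -35.5 kcal/mol between the separate, relaxed molecules of the two sides, in electronic energy at B3LYP-D3(BJ)/def2-SVP in the gas phase.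

The basis set is the next thing to vary, with the functional kept, and that single point brings a barrier of 15.5 kcal/mol above the separated molecules, in electronic energy at B3LYP-D3(BJ)/6-31G(d)//B3LYP-D3(BJ)/def2-SVP in the gas phase. Its companion for the whole step is a reaction energy of -36.1 kcal/mol between the separate, relaxed molecules of the two sides, in electronic energy at B3LYP-D3(BJ)/6-31G(d)//B3LYP-D3(BJ)/def2-SVP in the gas phase. With B3LYP-D3(BJ)/def2-SVP as the reference, B3LYP-D3(BJ)/6-31G(d)//B3LYP-D3(BJ)/def2-SVP moves the barrier, counted from the separated molecules, by no more than 0.7 kcal/mol, in electronic energy in the gas phase: the two values count as about the same.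

A change of functional with the original basis set brings a barrier of 14.1 kcal/mol above the separated molecules, in electronic energy at PBE0-D3(BJ)/def2-SVP//B3LYP-D3(BJ)/def2-SVP in the gas phase. The whole step there comes to a reaction energy of -42.6 kcal/mol between the separate, relaxed molecules of the two sides, in electronic energy at PBE0-D3(BJ)/def2-SVP//B3LYP-D3(BJ)/def2-SVP in the gas phase. With B3LYP-D3(BJ)/def2-SVP as the reference, PBE0-D3(BJ)/def2-SVP//B3LYP-D3(BJ)/def2-SVP gives a barrier, counted from the separated molecules, that is 2.1 kcal/mol lower, in electronic energy in the gas phase.

The remaining level has a functional and a basis set of its own, and it brings a barrier of 21.8 kcal/mol above the separated molecules, in electronic energy at ωB97M-V/def2-TZVP//B3LYP-D3(BJ)/def2-SVP in the gas phase. The step as a whole stands at a reaction energy of -33.4 kcal/mol between the separate, relaxed molecules of the two sides, in electronic energy at ωB97M-V/def2-TZVP//B3LYP-D3(BJ)/def2-SVP in the gas phase. With B3LYP-D3(BJ)/def2-SVP as the reference, ωB97M-V/def2-TZVP//B3LYP-D3(BJ)/def2-SVP gives a barrier, counted from the separated molecules, that is 5.6 kcal/mol higher, in electronic energy in the gas phase.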